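Question: in the step `C[C:7](C[CH2:2][OH:6])=[O:1]>>C[CH:7](C[CH:2]=[O:6])[OH:1]`, which bonds change, how high is the barrier, and what margin does the calculation leave for a further step of this kind?

The ring of reacting atoms at the saddle point has six members: C2, H2, C7, O1, H6 and O6. The steps of one class all share one pattern of changing bonds between the same elements; in this step a carbon-hydrogen bond forms, a hydrogen-oxygen bond forms, a carbon-hydrogen bond breaks, a hydrogen-oxygen bond breaks, a carbon-oxygen single bond becomes a double bond and a carbon-oxygen double bond becomes a single bond; the members are steps that start from one molecule, taken from two public data sets and computed anew. Of a structure only the changing bonds, and which of them have an atom in common, decide on membership; 10 non-hydrogen atoms is the largest member's size.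

The reactant is a ketone with a hydroxyl group at the far end of its four-carbon chain. C7 is the carbonyl carbon: it carries a methyl group, the double bond to O1, and a methylene group that links it to C2. C2 ends the chain and carries two hydrogens, one of them H2, and the oxygen O6, which bears H6. Two hydrogens change partners in this step. H2 is the first of them: the C2-H2 bond breaks and the C7-H2 bond forms. H6 is the second: the O6-H6 bond breaks and the O1-H6 bond forms. C2-O6 rises to a double bond, and C7-O1 drops to a single bond. New in the product are an aldehyde group at C2 and a secondary alcohol at C7.

The two barriers told here count from the minimum at the reactant end of the path; in this class one molecule passes through the saddle point; all at B3LYP-D3(BJ)/def2-SVP in the gas phase, the geometries and harmonic frequencies too. The zero-point energy is the vibrational energy left at absolute zero; the saddle point's share less the starting point's is added to the electronic barrier. This step's barrier goes from 57.2 kcal/mol in electronic energy to 52.6 kcal/mol with zero-point energy: by -4.6 kcal/mol. -4.2 kcal/mol is the median correction over 76 of the class's steps, and -5.1 kcal/mol to -3.3 kcal/mol holds four in five of them; the step told here lies inside that range. A margin of 0.9 kcal/mol around the electronic barrier less 4.2 kcal/mol took in at least four in five of these steps: keep it for a further step. The rule's answer for this step is 53.0 kcal/mol, the calculated barrier 52.6 kcal/mol; they part by 0.4 kcal/mol: inside the margin.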